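`CC(=O)O[C@:7](C)([CH2:6][CH:8]=[CH2:5])[CH:3]=[CH2:9]`

The bonds to watch, the one to be made and the one to be broken, are C5-C9 and C6-C7 in `CC(=O)O[C@:7](C)([CH2:6][CH:8]=[CH2:5])[CH:3]=[CH2:9]>>CC(=O)O/[C:7](C)=[CH:3]/[CH2:9][CH2:5][CH:8]=[CH2:6]`. The step drawn here, read from left to right, is a Cope rearrangement.

The reactant is the acetate ester of a tertiary alcohol, an open chain with no ring in it. The carbon C7 carries four different groups: the acetoxy group through its oxygen, a methyl group, a vinyl group made of C3 and C9, and an allyl group running from C6 through C8 to C5. As drawn, C7 is a stereocentre. The two carbon-carbon double bonds are C3-C9 and C5-C8, and the chain between them is just C7 and C6. C6 is a methylene carbon, C3 and C8 each carry one hydrogen, and C5 and C9 are the methylene ends of the two double bonds. Neither end carries a substituent.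

C5-C9 forms between those two methylene ends, and C6-C7 breaks, cutting the allyl group from C7. In the same step C5-C8 drops to a single bond and C3-C9 drops to a single bond, while C8-C6 rises to a double bond and C7-C3 rises to a double bond. At the saddle point the six reacting atoms form a ring with a chair shape. The product is an enol acetate with an open chain: C7 now bears the acetoxy group and the methyl group on its double bond to C3, C3 bears one hydrogen, and C6 has become a terminal methylene.

Barriers from the reactant at its lowest located minimum, in electronic energy, in the gas phase, on geometries optimised at B3LYP-D3(BJ)/def2-SVP. Between M06-2X/def2-TZVP and ωB97M-V/def2-TZVP this step's barrier moves by +2.4 kcal/mol: from 38.8 kcal/mol to 41.2 kcal/mol. Its class, 506 steps computed alike, has a median of +2.2 kcal/mol for that change, with eight of ten from +1.8 kcal/mol to +2.8 kcal/mol: this step lies inside that span. Add the class's median to a barrier at M06-2X/def2-TZVP: in eight of ten or more of these steps the sum lay within 0.6 kcal/mol of the barrier at ωB97M-V/def2-TZVP; on a next step of the class allow for as much. Held against this step: the sum, 41.0 kcal/mol, lies 0.2 kcal/mol from the barrier at ωB97M-V/def2-TZVP, 41.2 kcal/mol: inside the allowance.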